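In `N#C[C:5]1=[C:2](C#N)[C@@:1]2(c3cccnc3)[CH:11]=[CH:9][C@@H:4]1[CH2:8][CH2:7]2>>N#C[c:5]1[c:2](C#N)[c:1](-c2cccnc2)[cH:11][cH:9][cH:4]1.[CH2:8]=[CH2:7]`, the reacting carbon C1 carries a pyridyl group and the reacting carbon C4 carries a hydrogen, while their ring neighbours C2 and C5 each bear a cyano group. As drawn, from left to right, this step is a retro-Diels-Alder loss of an alkene from a bicyclooctadiene to an arene. The reactant `N#C[C:5]1=[C:2](C#N)[C@@:1]2(c3cccnc3)[CH:11]=[CH:9][C@@H:4]1[CH2:8][CH2:7]2` is a bicyclic diene with C1 and C4 as its bridgeheads. Three two-carbon bridges join these bridgeheads. One is C2-C5, drawn as a double bond, with C2 bound to C1 and C5 bound to C4. A second is C11-C9, also drawn as a double bond, with C11 bound to C1 and C9 bound to C4; each of these two carbons carries one hydrogen. The third consists of the two methylene carbons C7 and C8, with C7 bound to C1 and C8 bound to C4. Two bonds break: C1-C7 and C4-C8. The methylene bridge leaves as ethene, `[CH2:8]=[CH2:7]`, and C8-C7 rises to a double bond. The carbons C1, C2, C5, C4, C9 and C11 form a six-membered ring in the reactant, and this ring becomes the central ring of the arene `N#C[c:5]1[cH:4][cH:9][cH:11][c:1](-c2cccnc2)[c:2]1C#N`. C1-C2, C1-C11, C5-C4 and C4-C9, each drawn single in the reactant, gain double-bond character. C2-C5 and C9-C11, drawn double in the reactant, end as ring bonds of the arene. As its zero a barrier has the reactant at its lowest located minimum; one level serves throughout, B3LYP-D3(BJ)/def2-SVP, and the energies are electronic; nothing was optimised in a solvent model: the gas-phase geometries are kept, and the energy in such a model is computed on them as they are. The barrier of this step is 28.0 kcal/mol in the gas phase, 27.6 kcal/mol in a conductor-like polarizable continuum model of toluene; the shift with the change of medium is -0.4 kcal/mol. Taking the 158 counted steps of the class together, the shifts centre on a median of -0.4 kcal/mol, with eight of ten inside -0.6 kcal/mol to -0.1 kcal/mol; this step, itself counted, lies within that span. When a further step of the class is taken up, the barrier in the gas phase less 0.4 kcal/mol serves as the estimate of the one in the conductor-like model of toluene, the margin being 0.3 kcal/mol, the span's greatest distance from the median; the margin speaks of the shift alone and leaves open whether the continuum model is right; with 0.3 kcal/mol of margin on 0.4 kcal/mol, eight cases of ten share the sign of the shift, while its size runs from -0.6 kcal/mol to -0.1 kcal/mol. For the step at hand, 28.0 kcal/mol less 0.4 kcal/mol gives 27.6 kcal/mol, the very value computed in the conductor-like model of toluene, to the tenth; without the 0.4 kcal/mol of the rule the gap is 0.4 kcal/mol.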